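Start with what the drawing of `CC(=O)[c:8]1cc[c:1]([O:3][CH2:7][CH:10]=[CH2:9])[cH:2][cH:6]1` shows. O3 sits on ring carbon C1 and carries an allyl chain: the methylene C7, then C10, then the terminal alkene carbon C9. Next to C1 in the ring is C2, which bears a hydrogen. Its neighbour C6 also bears a hydrogen, and then comes C8, which holds the acetyl group, directly across the ring from C1.

In the product `CC(=O)[C:8]1=[CH:6][C@H:2]([CH2:9][CH:10]=[CH2:7])[C:1](=[O:3])C=C1` the allyl chain has turned end for end. C2-C9 forms and O3-C7 breaks. C1-O3 rises to a double bond, giving a ring ketone, and C7-C10 rises to a double bond, while C10-C9 drops to a single bond. C2 now carries both its hydrogen and the allyl group, so the benzene ring has become a cyclohexadienone. At the saddle point the six atoms C1, C2, C9, C10, C7 and O3 form a ring, in a boat shape, and C6-C8 changes outside that ring.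

The geometries of the saddle point and of the minima on both sides were optimised at B3LYP-D3(BJ)/def2-SVP in the gas phase; the other levels are single points on those structures. How high is the barrier for giving up the benzene ring in this way? How far apart do the levels put that number for this one saddle point?

One convention comes before any energy: barriers are counted from the reactant at its lowest located minimum; unless something else is named they are given in electronic energy, in the gas phase, at B3LYP-D3(BJ)/def2-SVP.

For the climb to the boat saddle point, with the saddle point and the minima on both sides kept as optimised at B3LYP-D3(BJ)/def2-SVP, the barrier in electronic energy above the reactant at its lowest located minimum in the gas phase comes to 38.4 kcal/mol at B3LYP-D3(BJ)/def2-SVP, 47.0 kcal/mol at M06-2X/def2-TZVP and 42.5 kcal/mol at PBE0-D3(BJ)/def2-SVP.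

For the cyclohexadienone against the ether, the geometry's own level has an 11.4 kcal/mol reaction energy in electronic energy between the separate, relaxed molecules of the two sides at B3LYP-D3(BJ)/def2-SVP in the gas phase. The next level yields a 13.2 kcal/mol reaction energy in electronic energy between the separate, relaxed molecules of the two sides at M06-2X/def2-TZVP//B3LYP-D3(BJ)/def2-SVP in the gas phase. The remaining one comes out with an 11.1 kcal/mol reaction energy in electronic energy between the separate, relaxed molecules of the two sides at PBE0-D3(BJ)/def2-SVP//B3LYP-D3(BJ)/def2-SVP in the gas phase.

Now the shifts against the geometry's own level. Going from B3LYP-D3(BJ)/def2-SVP to M06-2X/def2-TZVP//B3LYP-D3(BJ)/def2-SVP, in electronic energy in the gas phase, raises the barrier, counted from the reactant at its lowest located minimum, by 8.5 kcal/mol. Going from B3LYP-D3(BJ)/def2-SVP to PBE0-D3(BJ)/def2-SVP//B3LYP-D3(BJ)/def2-SVP, in electronic energy in the gas phase, raises the barrier, counted from the reactant at its lowest located minimum, by 4.0 kcal/mol.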